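`C/[N:1]=[C:3](\C1OCCO1)[O:6][c:9]1ccccc1`

Let's begin with what sits on the reacting atoms. N1 carries a methyl group and a double bond to C3. C3 carries a five-membered ring with two oxygens, and it also carries O6. O6 in turn holds the phenyl ring through its ring carbon C9. On the board the whole step reads `C/[N:1]=[C:3](\C1OCCO1)[O:6][c:9]1ccccc1>>C[N:1]([C:3](C1OCCO1)=[O:6])[c:9]1ccccc1`. The step drawn here, read from left to right, is a Chapman rearrangement.

We read the changes off the drawing. C9-N1 forms and C9-O6 breaks, so the phenyl ring moves from O6 to N1 while the methyl group stays on N1. In the same step C3-N1 drops to a single bond and O6-C3 rises to a double bond.

We now ask what the forecaster reasoned from these structures alone. The forecaster reasoned that N1 would attack C9 as an internal nucleophile and push charge into the ring. It reasoned that this attack would be poorly assisted, with no electron-withdrawing substituent on the ring. The forecaster expected N1 to be only moderately nucleophilic. It expected a high barrier for the step. The forecaster reasoned that C9-N1 should change before C9-O6, since the ring could carry extra electron density for a moment. It reasoned that a strongly downhill step would pull the transition state toward the reactant side, but that the close arrangement of N1, C3, O6 and C9 would keep it near the middle. The forecaster expected one concerted stage with no intermediate.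

Now we walk along the path. What follows is electronic energy at B3LYP-D3(BJ)/def2-SVP in the gas phase wherever nothing else is named, with each barrier counted from the minimum at the reactant end of the path. The bond orders are of Wiberg's kind, in the IAO basis.

We keep our eyes on C9 and its contacts to N1 and O6. Partway up, at 27% of the stretch of the path in which the bonds change the electronic energy at B3LYP-D3(BJ)/def2-SVP in the gas phase is 35.1 kcal/mol above the minimum at the reactant end of the path, with C9-N1 at 2.01 Å (bond order 0.25), C9-O6 at 1.60 Å (0.75).

Where does the transition state lie? The transition state comes at 43% of the stretch of the path in which the bonds change. As to its position, the blind forecast that the transition state would be central holds: judged by how far the bond changes have come, the transition state is central.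

How high is that saddle point? The climb to it comes out as a barrier in electronic energy above the minimum at the reactant end of the path at B3LYP-D3(BJ)/def2-SVP in the gas phase that comes to 40.9 kcal/mol. Beside that we set a barrier in electronic energy above the minimum at the reactant end of the path at ωB97M-V/def2-TZVP//B3LYP-D3(BJ)/def2-SVP in the gas phase that comes to 42.0 kcal/mol. Turning to the height, the blind forecast of 45.0 kcal/mol for the barrier in electronic energy above the minimum at the reactant end of the path at B3LYP-D3(BJ)/def2-SVP in the gas phase came out 4.1 kcal/mol too high.

And do C9-N1 and C9-O6 change together or one after the other? C9-N1 reaches half of its change at 45% of the stretch of the path in which the bonds change. C9-O6 reaches half of its change at 46% of that stretch. The blind forecast that C9-N1 would change before C9-O6 along the path stays open: the calculation does not settle it. The forecast that the path would run in one stage holds: the path has a single stage.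

We look at C9 once more, with N1 and O6 on either side of the picture. Here, at 99% of the stretch of the path in which the bonds change the electronic energy at B3LYP-D3(BJ)/def2-SVP in the gas phase is 1.5 kcal/mol below the minimum at the reactant end of the path, with C9-N1 at 1.48 Å (bond order 0.95), C9-O6 at 2.30 Å (0.03).

At 99% of that stretch the path is not yet at its end: the energy there lies 18.1 kcal/mol above the minimum at the product end of the path. The calculation gives a -19.6 kcal/mol reaction energy in electronic energy between the minima at the two ends of the path at B3LYP-D3(BJ)/def2-SVP in the gas phase.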